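Note to self, the step to keep straight: `CN(C)C(=O)[C:3]#[N+:5][N-:9]C.c1csc([CH:1]=[O:6])c1>>CN(C)C(=O)[C:3]1=[N:5][N:9](C)[C@H:1](c2cccs2)[O:6]1`.

Two bonds have to form, C3-O6 and N9-C1. No atom leaves, so nothing is lost from either molecule; the two simply join. The existing links change as drawn: C3-N5 is a triple bond on the left and a double bond on the right, and O6-C1 drops to a single bond. On the left N5 carries a plus charge and N9 a minus charge, and both charges are gone on the right. Reading the substituents off the drawing: C3 keeps the dimethylamide group, N9 keeps its methyl group, and C1 keeps its hydrogen and the sulfur-containing ring. The product has a new ring of five atoms, running C3, N5, N9, C1, O6.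

The step drawn here, read from left to right, is a 1,3-dipolar cycloaddition of a nitrile imine to a carbonyl group.

What I want pinned down is what "the barrier" means for this one saddle point. How high is it? From which starting point is it counted, and how much does that choice shift the number? What happens to it on the same structures when the level changes? And where does the step end up?

For these notes, unless something else is named, barriers are counted from the separated molecules and given in electronic energy, in the gas phase, at ωB97M-V/def2-TZVP//B3LYP-D3(BJ)/def2-SVP. On that convention the step has a barrier that comes to 8.7 kcal/mol above the separated molecules, in electronic energy at ωB97M-V/def2-TZVP//B3LYP-D3(BJ)/def2-SVP in the gas phase.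

The two partners also form a complex, and that minimum at the reactant end of the path is a second possible zero. The same saddle point, counted from there, has a barrier that comes to 16.3 kcal/mol above the complex of the two partners, in electronic energy at ωB97M-V/def2-TZVP//B3LYP-D3(BJ)/def2-SVP in the gas phase. How far apart do the two zeros lie at the level of the geometry? Counted from the complex of the two partners the barrier in electronic energy at B3LYP-D3(BJ)/def2-SVP in the gas phase is 11.0 kcal/mol higher than counted from the separated molecules. The depth of the complex is no sharp number here: in a double-zeta basis close partners borrow each other's basis functions, and that lowers both the complex and the transition state by a few kcal/mol against the separated molecules.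

Now back to the separated molecules as the zero, with the structures held fixed and only the energy method changed. Side by side, one set of structures, the saddle point and the minima on both sides as optimised at B3LYP-D3(BJ)/def2-SVP, gives a barrier in electronic energy above the separated molecules in the gas phase of 4.6 kcal/mol at B3LYP-D3(BJ)/def2-SVP, 9.3 kcal/mol at M06-2X/6-311+G(d,p), 6.6 kcal/mol at ωB97X-D/def2-SVP and 8.7 kcal/mol at ωB97M-V/def2-TZVP. Against the level of the geometry, from B3LYP-D3(BJ)/def2-SVP to M06-2X/6-311+G(d,p)//B3LYP-D3(BJ)/def2-SVP the barrier, counted from the separated molecules, rises by 4.7 kcal/mol; both barriers are in electronic energy in the gas phase. Likewise, from B3LYP-D3(BJ)/def2-SVP to ωB97X-D/def2-SVP//B3LYP-D3(BJ)/def2-SVP the barrier, counted from the separated molecules, rises by 2.0 kcal/mol; both barriers are in electronic energy in the gas phase.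

Last question: where does the step lead?

The path has a reaction energy of -30.8 kcal/mol between the minima at the two ends of the path, in electronic energy at B3LYP-D3(BJ)/def2-SVP in the gas phase.

The step has a reaction energy of -41.8 kcal/mol between the minima at the two ends of the path, in electronic energy at ωB97M-V/def2-TZVP//B3LYP-D3(BJ)/def2-SVP in the gas phase.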